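Read off the drawn reactant `C[C:5](C)=[C:6](O)[CH:9]=[C:8](N)N`, the four reacting carbons make up a chain of two double bonds joined by a single bond. C5 carries two methyl groups, C6 carries the hydroxyl group, C9 carries one hydrogen, and C8 carries two amino groups. The data set holds two closures from this one structure.

On channel 2, `C[C:5](C)=[C:6](O)[CH:9]=[C:8](N)N>>C[C:5]1(C)[C:6](O)=[CH:9][C:8]1(N)N`, a new bond C8-C5 forms between the two ends of the chain. C6-C5 drops to a single bond, C8-C9 drops to a single bond, and C6-C9 rises to a double bond. The product `CC1(C)C(O)=CC1(N)N` is a ring of four carbons with one double bond in it. On channel 1, `C[C:5](C)=[C:6](O)[CH:9]=[C:8](N)N>>C[C:5]1(C)[CH:9]2[C:6]1(O)[C:8]2(N)N`, two new bonds appear: C6-C8 forms and C5-C9 forms. Here too C6-C5 drops to a single bond and C8-C9 drops to a single bond, so the product `CC1(C)C2C(N)(N)C21O` has no carbon-carbon double bond and consists of two three-membered rings that share an edge. In both channels the reacting atoms at the saddle point make a ring of four.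

From the structures alone, the forecaster reasoned that channel 2 needs a single new bond and that a twist of the two chain ends should accommodate it. It thought that the retained double bond, flanked by the hydroxyl and amino groups, would lend that transition state some stabilisation. For channel 1, the forecaster argued that both double bonds would have to be given up at once. It reasoned that a closed-shell closure of this kind could not keep good overlap for both new bonds. The forecaster expected that channel 2 would have the lower barrier by a wide margin.

Before any share of bond change is quoted, a definition: by bond order is meant the Wiberg bond order in the IAO basis, at B3LYP-D3(BJ)/def2-SVP on the data set's geometries. For the one forming bond of the ring closure, C8-C5 has made 43% of its change in bond order at the transition state of channel 2, and the transition state of channel 2 is central. In the double closure, C6-C8 has made 81% of its change in bond order at the transition state of channel 1, while C5-C9 has made 56% of its change in bond order. On these two bonds side by side: at the transition state of channel 1, C5-C9 is less advanced than C6-C8. The calculation also gives a synchronicity of 0.82 at the transition state of channel 1, and the transition state of channel 1 is late.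

For the energies a convention is needed: the level is B3LYP-D3/TZVP in the gas phase and the energies are given in electronic energy, unless something else is named; a barrier is counted from the reactant as the data set optimised it on its own. The energies are the RGD1 data set's own, at B3LYP-D3/TZVP; the set assigned each saddle point to its reaction with a trained classifier and reports no path followed from any of them at a DFT level; bond orders and charges are ours, at B3LYP-D3(BJ)/def2-SVP on the data set's geometries.

On the two product sides, the calculation finds that the reaction energy in electronic energy at B3LYP-D3/TZVP in the gas phase (between the molecules of the two sides, each as the data set optimised it on its own) on channel 2, 23.4 kcal/mol, is lower than that on channel 1, 49.2 kcal/mol.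

On which barrier stands where: the blind forecast that channel 2 would have the lower barrier holds: the barrier in electronic energy at B3LYP-D3/TZVP in the gas phase (above the reactant as the data set optimised it on its own) on channel 2, 44.7 kcal/mol, is lower than that on channel 1, 83.9 kcal/mol. For the two saddle points the calculation gives that the barrier in electronic energy at B3LYP-D3/TZVP in the gas phase (above the reactant as the data set optimised it on its own) of channel 2 lies 39.2 kcal/mol below that of channel 1. On the size of that gap: the blind forecast of 20.0 kcal/mol for the gap by which channel 2 would lie below the other, both barriers taken in electronic energy at B3LYP-D3/TZVP in the gas phase (above the reactant as the data set optimised it on its own), came out 19.2 kcal/mol too small. What can be stated on this basis is confined to the two channels found: channel 2 is favoured over channel 1, of the channels that the data set holds from this reactant.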